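Here is today's step, with the reacting atoms labelled: `O=[C:3]1[CH:7]=[C:4](c2ccccc2)[C@@H:6]1Cl>>O=[C:3]=[CH:7]/[C:4](c1ccccc1)=[CH:6]\Cl`. Seeing these two structures, the forecaster pictured a ring that would unravel in one motion. The electrons of the breaking bond should swing into the pi system, and the ring double bond should migrate with them.

As drawn, from left to right, this step is an electrocyclic ring opening of a cyclobutenone to a vinylketene.

Take the drawing as it stands and do the bookkeeping yourself. The reactant holds a four-membered ring. Its members, in turn, are C3, C7, C4 and C6. C3 carries the carbonyl oxygen, C4 carries the phenyl group, and C6 carries the chlorine and one hydrogen. What changes on the way to the right-hand side? C3-C6 breaks, and the ring is gone. C3-C7 rises to a double bond, C4-C6 rises to a double bond, and C7-C4 drops to a single bond. The chlorine stays on C6 and the phenyl group stays on C4. C3 is now the central carbon of the ketene.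

So how high should the climb be? The forecaster reasoned from the rotation at C6. The forecaster judged that the chlorine would turn inward to reach the product geometry. A lone-pair donor was expected to prefer the outward turn, so the inward turn should carry a penalty. The forecaster thought that the filled orbital on chlorine would repel the developing pi system. The phenyl group on C4 should help a little through conjugation with the growing diene. The forecaster reasoned that the parent ring opening gave a baseline, that the chlorine should add to it and that the phenyl group should take a little away.

And what should the saddle point look like? The forecaster expected C3-C6 to be stretched there, with the pi delocalization substantial but incomplete. That picture should place the transition state centrally between reactant and product.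

Now for the calculation, energies to begin with. What follows is electronic energy at ωB97M-V/def2-TZVP on geometries from B3LYP-D3(BJ)/def2-SVP in the gas phase wherever nothing else is named, with each barrier counted from the reactant at its lowest located minimum. The saddle point carries a single imaginary frequency of 569i cm-1. Does the path pause anywhere on the way? The path runs in one stage.

How high is the climb? The calculation gives a barrier of 34.5 kcal/mol in electronic energy above the reactant at its lowest located minimum at ωB97M-V/def2-TZVP//B3LYP-D3(BJ)/def2-SVP in the gas phase. The blind forecast of 32.0 kcal/mol for the barrier in electronic energy above the reactant at its lowest located minimum at ωB97M-V/def2-TZVP//B3LYP-D3(BJ)/def2-SVP in the gas phase lies 2.5 kcal/mol under the calculated value. And across the whole step? The calculation has a reaction energy of 1.1 kcal/mol in electronic energy between the separate, relaxed molecules of the two sides at ωB97M-V/def2-TZVP//B3LYP-D3(BJ)/def2-SVP in the gas phase.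

Turn now to the bond that breaks. The path opens with a C3-C6 distance of 1.57 Å at the reactant end of the path, and the optimised saddle point has a C3-C6 distance of 2.16 Å at the transition state. The forecast of 2.12 Å for C3-C6 is 0.04 Å shorter than the calculated value and counts as a hit.

You need one convention for the rest of the story: by bond order is meant the Wiberg bond order in the IAO basis, by charge the IAO charge, at B3LYP-D3(BJ)/def2-SVP. Take the two carbons of the breaking bond. The path opens with C3 with a charge of 0.37 e at the reactant end of the path and C6 with a charge of -0.15 e. The saddle point has C3 with a charge of 0.42 e at the transition state and C6 with a charge of -0.26 e.

How far have the bonds come at that point? There the calculation finds a bond order of 0.38 for C3-C6, a bond order of 1.35 for C3-C7 and a bond order of 1.29 for C4-C6. Beside them stands a bond order of 1.34 for C7-C4. C3-C6 has made 61% of its change in bond order. The blind forecast that the transition state would be central does not hold: the saddle point is late.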